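Looking at the two structures on the board, the forecaster thought of a three-nitrogen chain adding across a carbon-carbon double bond to close a ring. Let us name things before we go on: partner A is `C[N:9]=[N+:2]=[N-:6]`, which bears N2, N6 and N9, and partner B is `[CH2:4]=[C:1](CC)C(=O)OC`, which bears C1 and C4. As drawn, N9 carries the methyl group and N6 is the free end of the chain, with N2 between them. On the other molecule C1 carries both the ethyl group and the ester group, and C4 is the methylene end. N9-C4 forms and N6-C1 forms, and the product `CC[C@]1(C(=O)OC)CN(C)N=N1` holds a ring of five atoms as drawn.

Now the reasoning from the structures alone. The forecaster reasoned that a chain of this kind should be a sluggish reagent. It reasoned that a single ester group would give the double bond no strong help, so the climb from the complex should be a demanding one. The forecaster assumed that the cost of bringing two molecules together would be partly paid in the complex already, and that the loss of the remaining freedom would still add to the climb. For the geometry, the forecaster pictured both new bonds being made in one event, with unequal lengths at the saddle point. It reasoned that the open methylene end should let its nitrogen come closer. The forecaster thought that the contact at the carbon bearing ethyl and ester should stay longer, hampered by those two groups and by what it thought would be a weaker match in nucleophilicity. The forecaster judged that both contacts would still be long against the finished ring bonds, that the alkene carbons would be little pyramidalized, and so it expected an early saddle point.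

We turn to the computed saddle point, where the reacting atoms form a ring of five atoms, with the ester carbonyl group s-cis to the reacting C4-C1 double bond, and the path runs in one stage. The optimised structure has N9-C4 at 2.04 Å at the transition state. On this contact, the forecast of 2.12 Å for N9-C4 is 0.08 Å longer than the calculated value and counts as a hit. The other new contact in the same structure is N6-C1 at 2.28 Å. The forecast of 2.40 Å for N6-C1 is 0.12 Å longer than the calculated value and counts as a hit. For scale we write beside them the ring bonds when all is done, N9-C4 at 1.46 Å at the product end of the path and N6-C1 at 1.51 Å.

How far have the bonds come at that point? A word on definitions: bond orders are Wiberg bond orders in the IAO basis and charges are IAO charges, at B3LYP-D3(BJ)/def2-SVP. In the calculation, N9-C4 stands at 40% of its change in bond order at the transition state, and N6-C1 stands at 30% of its change in bond order. Over the pair, the two forming bonds have made 35% of their change in bond order on average. The bonds inside the two partners are C4-C1 with a bond order of 1.48, N9-N2 with a bond order of 1.42 and N2-N6 with a bond order of 2.14. That brings us to the position of the saddle point along the path: the blind forecast that the transition state would be early holds: the transition state is early.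

What does it cost to get there? Our convention for the energies: the level is ωB97M-V/def2-TZVP//B3LYP-D3(BJ)/def2-SVP in the gas phase and the energies are given in free energy (low modes after Grimme, 1 M), unless something else is named; a barrier is counted from the complex of the two partners. We take the electronic part apart on the board, and the 19.3 kcal/mol of electronic energy to distort partner A, the 6.9 kcal/mol of electronic energy to distort partner B and the electronic interaction energy of -16.0 kcal/mol between them add up to the barrier of 10.2 kcal/mol in electronic energy above the separated molecules at B3LYP-D3(BJ)/def2-SVP in the gas phase. Across the whole step we find a reaction energy in free energy (low modes after Grimme, 1 M) between the minima at the two ends of the path at ωB97M-V/def2-TZVP//B3LYP-D3(BJ)/def2-SVP in the gas phase that comes to -19.9 kcal/mol. The quantity we care about on this board comes out as a 22.8 kcal/mol barrier in free energy (low modes after Grimme, 1 M) above the complex of the two partners at ωB97M-V/def2-TZVP//B3LYP-D3(BJ)/def2-SVP in the gas phase. Set against that number, the blind forecast of 25.5 kcal/mol for the barrier in free energy (low modes after Grimme, 1 M) above the complex of the two partners at ωB97M-V/def2-TZVP//B3LYP-D3(BJ)/def2-SVP in the gas phase lies 2.7 kcal/mol over the calculated value.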